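In the reaction as drawn, `O=[N+]([O-])c1cccc([C:9](=[O:8])[N-:2][N+:6]#[C:3]c2ccccc2)c1>>O=[N+]([O-])c1cccc(-[c:9]2[o:8][c:3](-c3ccccc3)[n:6][n:2]2)c1`, a phenyl ring sits on C3, and a second benzene ring sits on C9, this one carrying a nitro group meta to the point of attachment. Those two rings mark the ends of the chain that reacts. C3 is the carbon end of a triple bond to N6. N6 bears the formal plus charge and is joined to N2, which bears the formal minus charge. N2 is bonded to C9, the carbon of a carbonyl group whose oxygen is O8. The reactant is an open chain of four atoms, C9, N2, N6 and C3, with O8 hanging from one end of it and the whole molecule neutral overall.

The change at the bench chemist's level of drawing is a ring closure: the carbonyl oxygen O8 reaches the far end of the chain, and the new bond C3-O8 forms. As that happens, C9-O8 drops to a single bond, N2-C9 rises to a double bond, and C3-N6 goes from a triple to a double bond. The new ring has five atoms: one oxygen, two carbons and two nitrogens. O8 now stands between C3 and C9, and N2 and N6 have lost their formal charges.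

Of this reaction's class 36 reactions are computed by us and summarised on a card (the numbers of one class's reactions, counted together); each is, as drawn, a ring closure of an N-acyl nitrile imine to a 1,3,4-oxadiazole; all of them start from a nitrile imine with a carbon-bound group on the nitrile carbon and an acyl, methoxycarbonyl, dimethylcarbamoyl or (methylthio)carbonyl group on the end nitrogen. All energies here are electronic, at ωB97M-V/def2-TZVP//B3LYP-D3(BJ)/def2-SVP in the gas phase, and a barrier is measured from the minimum at the reactant end of the path. Half of the card's barriers lie under 5.1 kcal/mol, half over it; the middle eight tenths reach from 4.8 kcal/mol to 5.7 kcal/mol. How far the median of the others carries as an estimate, the members show: left out in turn and given it, they are missed by 0.4 kcal/mol on the mean; for 100% of them it lies within two kcal/mol. Made without this reaction, the estimate is 5.1 kcal/mol. The barrier that the calculation finds for this reaction is 5.7 kcal/mol. The range of eight in ten of the card's barriers has this one at its upper edge, within 0.1 kcal/mol of that end. 0.6 kcal/mol too low: so the estimate came out, a miss larger than the card's mean error of 0.4 kcal/mol. At the saddle point, in eight of ten of the card's reactions C3-O8 measures between 2.28 Å and 2.31 Å; the card's estimate is 2.30 Å, the calculated length 2.29 Å.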